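The forecaster thought at once of a reluctant three-atom partner closing a ring onto an alkene. The forecaster reasoned that the linear molecule would have to bend and pay for that before the new bonds could pay anything back. It reasoned that the oxygen end would go to the unsubstituted alkene carbon, and that the nitrogen end would have to reach the fully substituted carbon with its ester and hydroxymethyl groups. Neither end should be helped by this pairing, the forecaster argued, so the climb was expected to be a costly one. For the geometry, the forecaster expected the bond to the terminal carbon to be the more developed and the shorter of the two. The bond to the substituted carbon was expected to be the longer one. The forecaster judged that the saddle point should lie around the middle of the path, because the start would be costly and the product ring was thought to be of limited stability.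

Now I go through it myself, from the drawing. I write the step down: `[N-:3]=[N+:2]=[O:4].COC(=O)[C:6](CO)=[CH2:7]>>COC(=O)[C@@:6]1(CO)[N:3]=[N:2][O:4][CH2:7]1`. I fix the names before anything else: partner A is `[N-:3]=[N+:2]=[O:4]`, which bears N2, N3 and O4, and partner B is `[CH2:7]=[C:6](CO)C(=O)OC`, which bears C6 and C7. What must happen? O4-C7 forms. N3-C6 forms. The product ring holds five atoms as drawn: C6, N3, N2, O4, C7. The carbon-carbon double bond C7-C6 drops to a single bond, and so does the nitrogen-oxygen double bond N2-O4. C6 keeps its ester group and its hydroxymethyl group, and C7 is the methylene end. That is all the drawing tells me.

Next question: how long are the new bonds at the saddle point? I take the oxygen end. The optimised structure has O4-C7 at 1.99 Å at the transition state. On that distance, the forecast of 2.05 Å for O4-C7 came out 0.06 Å too long, which counts as a hit. I commit to that and move to the nitrogen end. There I find N3-C6 at 2.06 Å. The forecast of 2.30 Å for N3-C6 came out 0.24 Å too long.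

How far have the bonds come? I need a convention here: charges are IAO charges and bond orders are Wiberg bond orders in the IAO basis, at B3LYP-D3(BJ)/def2-SVP. With that fixed, O4-C7 stands at 42% of its change in bond order at the transition state, and N3-C6 stands at 41% of its change in bond order. The motion across the saddle point is a single imaginary frequency of 442i cm-1. As for the course of the path, the path has a single stage. Where on the path does the saddle point sit? The blind forecast that the transition state would be central holds: this is a central transition state.

Which way does charge move? In the calculation, partner A has taken up 0.11 e of charge at the transition state. The orbital energies stand beside this: the gap from the HOMO of partner B to the LUMO of partner A at B3LYP-D3(BJ)/def2-SVP, 6.7 eV, is smaller than the gap from the HOMO of partner A to the LUMO of partner B at B3LYP-D3(BJ)/def2-SVP, 7.8 eV.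

Only the energies are left. I state the convention once: what follows is electronic energy at ωB97M-V/def2-TZVP on geometries from B3LYP-D3(BJ)/def2-SVP in the gas phase wherever nothing else is named, with each barrier counted from the separated molecules. What does ring closure return? The two sides are separated by a reaction energy of -9.5 kcal/mol in electronic energy between the separate, relaxed molecules of the two sides at ωB97M-V/def2-TZVP//B3LYP-D3(BJ)/def2-SVP in the gas phase. Then the height of the climb. The calculation finds a barrier of 27.8 kcal/mol in electronic energy above the separated molecules at ωB97M-V/def2-TZVP//B3LYP-D3(BJ)/def2-SVP in the gas phase. Against this number, the blind forecast of 31.0 kcal/mol for the barrier in electronic energy above the separated molecules at ωB97M-V/def2-TZVP//B3LYP-D3(BJ)/def2-SVP in the gas phase came out 3.2 kcal/mol too high.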